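The bonds that have to be made and broken are named by the atom labels of the reaction as drawn: `COc1ccccc1[C:7]1=[C:3](C(F)(F)F)[CH2:6][N:1]=[N:4][CH2:5]1>>COc1ccccc1[C:7]([C:3](C(F)(F)F)=[CH2:6])=[CH2:5].[N:1]#[N:4]`. The step drawn here, read from left to right, is a retro-Diels-Alder loss of dinitrogen from a 3,6-dihydropyridazine to a diene. The reactant is a six-membered ring of four carbons and two nitrogens, running C7, C3, C6, N1, N4, C5 and back to C7. It holds two double bonds, one between C3 and C7, the other between N1 and N4, separated on each side by one methylene carbon. C5 and C6 are these methylene carbons, each bearing two hydrogens: C6 joins N1 to C3, and C5 joins N4 to C7. C3 bears a trifluoromethyl group. C7 bears a phenyl ring with a methoxy group on the carbon next to its point of attachment. Neither substituent appears among the bonds that change, yet the two give the ring two different halves: C6-N1 lies on the side of the trifluoromethyl group, C5-N4 on the side of the aryl ring. Two bonds break, C6-N1 and C5-N4, and no pair of atoms unbonded in the reactant becomes bonded. The remaining changes are changes of bond order. C6-C3 rises to a double bond, C7-C5 rises to a double bond, and C3-C7 drops to a single bond. N4-N1 rises to a triple bond. The ring is gone: the products are dinitrogen and an open-chain diene with methylene ends at C6 and C5, the trifluoromethyl group on one inner carbon and the aryl ring on the other. Geometries from B3LYP-D3(BJ)/def2-SVP; on them electronic energies in the gas phase, barriers from the reactant at its lowest located minimum. The barrier of this step: 11.9 kcal/mol at B3LYP/def2-SVP; 11.1 kcal/mol at B3LYP-D3(BJ)/def2-SVP; the move, -0.8 kcal/mol. Eight of ten of the 326 steps of its class computed alike show a move between -0.8 kcal/mol and +0.4 kcal/mol, with a median of -0.2 kcal/mol: this step lies at the lower edge of that span. Between B3LYP/def2-SVP and B3LYP-D3(BJ)/def2-SVP the class's median move is small, -0.2 kcal/mol: on a next step of this class computed alike it is the allowance that counts: 0.6 kcal/mol around the barrier at B3LYP/def2-SVP with the median added, as in eight of ten or more of these steps. For this step the sum is 11.7 kcal/mol and the barrier at B3LYP-D3(BJ)/def2-SVP 11.1 kcal/mol: 0.6 kcal/mol apart, within the allowance.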